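I take the reaction as drawn: `C1C[C@H](CN1C(=O)[CH:5]=[CH2:4])Nc1nc(Nc2cn(nc2)C)nc2c1c(c[nH]2)Cl.[O-:1][N+:8]#[C:3]c1ccc(cc1)F>>c1(nc2c(c(c[nH]2)Cl)c(N[C@H]2CN(C([C@@H:5]3[O:1][N:8]=[C:3](c4ccc(F)cc4)[CH2:4]3)=O)CC2)n1)Nc1cnn(c1)C`.

C4-C3 has to form. C5-O1 has to form. Does anything have to break outright? I check each bonded pair of atoms in the reactants, and every pair stays bonded in the product. Read left to right, the step is a cycloaddition of a nitrile oxide to a terminal alkene.

Now the multiple bonds. As drawn, C4-C5 turns into a single bond. C3-N8 drops to a double bond. N8-O1 is drawn single on both sides, so a bond order has to speak for it.

What sits on these atoms? C4 is a methylene end. C5 carries the amide carbonyl. C3 carries the fluorophenyl ring. In the fluorophenyl nitrile oxide, N8 bears a positive formal charge and O1 a negative one. In the product both are neutral, and C4, C3, N8, O1 and C5 make up one ring. A neural network potential named OrbMol v2 provided the geometries and energies. The potential approximates ωB97M-V with def2-TZVPD. Energies and geometries both include a correction from a small network taught on related steps at the potential's target DFT level.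

I turn to the transition state. How long are the forming bonds there? The optimised structure has C4-C3 measuring 2.19 Å and C5-O1 at 2.25 Å in the transition state. I set the product beside it and read C4-C3 measuring 1.51 Å in the path's last minimum and C5-O1 measuring 1.45 Å at the path's end.

Lengths are one measure. Bond orders are my next one. GFN2-xTB provided charges and Wiberg bond orders. How far has each forming bond come? I find C4-C3 with a bond order of 0.27 at the transition state and C5-O1 with a bond order of 0.19. And what of the bonds that lose order? I read C4-C5 with a bond order of 1.65, C3-N8 with a bond order of 2.05 and N8-O1 with a bond order of 1.39.

Which partner gives electrons? I look at the charges: the substrate has given up electron density at the saddle point, and the fluorophenyl nitrile oxide has taken up electron density at the saddle point.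

Next I need the energies. Gas-phase electronic energy is meant, counted from the complex of the two partners. How high is the climb? The calculation gives an activation barrier of 17.4 kcal/mol. Where does the step finish? I write down an energy of reaction of -41.8 kcal/mol from one end of the path to the other. The start is one located arrangement of the partners, in one conformer, which need not be the lowest.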